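What can be read off the drawing before any number is asked for? The reactant `C[C@H:3]1[C:5](=O)[O:9][C@@H:8]1N` is a ring of four atoms: C3, C5, O9 and C8. C3 carries a methyl group. C5 carries the carbonyl oxygen outside the ring. C8 carries an amino group and is joined to the ring oxygen O9. The products are `C/[CH:3]=[CH:8]/N` and `O=[C:5]=[O:9]`. C3-C5 breaks, and C8-O9 breaks. C8-C3 rises to a double bond, and C5-O9 rises to a double bond. The four reacting atoms are the ring itself.

What would somebody say who had only these drawings? The forecaster reasoned that the lone pair of the amino group could support positive character on C8. It reasoned that the departing O9 would spread its negative character into the carbonyl group. The methyl group on C3 was thought to do little. So C8-O9 was expected to give way before C3-C5. The forecaster pictured a single saddle point with C3-C5 still to break behind it, so that the path would run in two stages. It expected the help of the amino group to hold the barrier below that of a ring without substituents. The forecaster assumed that the reaction would release energy, and it concluded that the transition state would be early.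

Each of these claims needs a number. Two conventions have to be fixed beforehand. For the energies, energies are given in electronic energy at B3LYP-D3(BJ)/def2-SVP in the gas phase, unless something else is named, and a barrier is counted from the minimum at the reactant end of the path. For the bonds, the charges are IAO charges and the bond orders are of Wiberg's kind, in the IAO basis.

Where do the two breaking bonds stand at the start of the stretch? The calculation gives a point there: 1% into the stretch of the path in which the bonds change, the electronic energy at B3LYP-D3(BJ)/def2-SVP in the gas phase stands at 3.2 kcal/mol above the minimum at the reactant end of the path; C3-C5 is 1.51 Å long (bond order 0.93), C8-O9 is 1.63 Å long (0.72).

The next thing to know is the sequence of the two bonds. The calculation finds that C8-O9 is half changed at 29% of the stretch of the path in which the bonds change, and that C3-C5 is half changed at 64% of that stretch. On the sequence: the blind forecast that C8-O9 would change before C3-C5 along the path holds: along the path C3-C5 lags behind C8-O9.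

Does that gap split the path into separate parts? On the shape of the path: the forecast that the path would run in two stages does not hold: along the path the bonds change in one stage.

Where does the saddle point lie? The calculation finds that the transition state comes at 51% of the stretch of the path in which the bonds change. At that place C8-O9 is further along than C3-C5 at the transition state. On its position: the blind forecast that the transition state would be early does not hold: judged by how far the bond changes have come, the transition state is central.

What remains of the ring beyond the saddle point? The bond to watch is C3-C5, and the calculation gives a point on the far side: 75% into the stretch of the path in which the bonds change, the electronic energy at B3LYP-D3(BJ)/def2-SVP in the gas phase stands at 10.3 kcal/mol above the minimum at the reactant end of the path; C3-C5 is 2.00 Å long (bond order 0.32), C8-O9 is 2.54 Å long (0.02).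

How high is the climb? The path's own top corresponds to a barrier of 17.9 kcal/mol in electronic energy above the minimum at the reactant end of the path at B3LYP-D3(BJ)/def2-SVP in the gas phase. On the same geometries the calculation gives a barrier of 22.4 kcal/mol in electronic energy above the minimum at the reactant end of the path at ωB97M-V/def2-TZVP//B3LYP-D3(BJ)/def2-SVP in the gas phase. On the height: the blind forecast of 31.0 kcal/mol for the barrier in electronic energy above the minimum at the reactant end of the path at B3LYP-D3(BJ)/def2-SVP in the gas phase came out 13.1 kcal/mol too high.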